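Let us begin with what the forecaster could see: the structures, the bonds that change and what was asked. It could see no number of the calculation. Here is what goes on the board: `COC(=O)C[N+:1](=[CH2:6])[O-:4].CC(=O)[C:8](C)=[CH2:5]>>COC(=O)C[N:1]1[CH2:6][CH2:5][C@:8](C)(C(C)=O)[O:4]1`. The step drawn here, read from left to right, is a 1,3-dipolar cycloaddition of a nitrone to an alkene. Partner A is `[CH2:6]=[N+:1]([O-:4])CC(=O)OC`, which bears N1, O4 and C6, and partner B is `[CH2:5]=[C:8](C)C(C)=O`, which bears C5 and C8.

We take the drawing slowly. Partner A has a formal positive charge on N1, a formal negative charge on O4 and a double bond between N1 and C6. N1 also carries a methylene that bears the ester group. Partner B has a double bond between C5 and C8. C8 carries a methyl group and an acetyl group, and C5 is a bare methylene end. On the right of the arrow, C6-C5 forms and O4-C8 forms, and these two new bonds close a five-membered ring of N1, C6, C5, C8 and O4. C6-N1 drops to a single bond, and C5-C8 drops to a single bond.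

The forecaster reasoned that C5 would be the exposed, electron-deficient end of the alkene. It pictured C8 with its methyl group and acetyl group as the harder end to reach. It expected C6 to reach C5 first, and it expected O4 to close then onto C8. The forecaster therefore expected C6-C5 to be the shorter of the two forming bonds at the transition state, and it expected a noticeably longer O4-C8. Two strong sigma bonds made from a pi bond and a dipole should release a great deal of energy, and that release should push the transition state toward the reactants. The forecaster concluded that the saddle point would be early, with long forming bonds. On the height of the barrier, the forecaster judged that a nitrone with nothing on its carbon should be reactive. It expected a decent electronic match with the conjugated ketone, and it thought that the methyl group on C8 would push the barrier up somewhat.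

Now we put the calculation beside all this, one item at a time, and we fix our terms before the first energy: unless something else is named, an energy here is an electronic energy at ωB97M-V/def2-TZVP on geometries from B3LYP-D3(BJ)/def2-SVP in the gas phase and a barrier is counted from the separated molecules. How high is the pass? The calculation gives a barrier of 3.1 kcal/mol in electronic energy above the separated molecules at ωB97M-V/def2-TZVP//B3LYP-D3(BJ)/def2-SVP in the gas phase. The blind forecast of 12.5 kcal/mol for the barrier in electronic energy above the separated molecules at ωB97M-V/def2-TZVP//B3LYP-D3(BJ)/def2-SVP in the gas phase was 9.4 kcal/mol too high. Across the whole step we then write down a reaction energy that comes to -37.5 kcal/mol in electronic energy between the separate, relaxed molecules of the two sides at ωB97M-V/def2-TZVP//B3LYP-D3(BJ)/def2-SVP in the gas phase.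

What does it take to bring the two molecules into shape at the saddle point? The electronic distortion energy of partner A at B3LYP-D3(BJ)/def2-SVP in the gas phase, 13.9 kcal/mol, is larger than that of partner B, 8.4 kcal/mol. Against those stands an electronic interaction energy of -27.4 kcal/mol between the two distorted partners at the transition state at B3LYP-D3(BJ)/def2-SVP in the gas phase. Each molecule brings a HOMO and a LUMO, and that gives two pairings to compare. For the frontier orbitals of the pair, the gap from the HOMO of partner B to the LUMO of partner A at B3LYP-D3(BJ)/def2-SVP, 5.9 eV, is larger than the gap from the HOMO of partner A to the LUMO of partner B at B3LYP-D3(BJ)/def2-SVP, 4.8 eV.

We need one more convention for our talk of charges and bonds: the charges are IAO charges and the bond orders are of Wiberg's kind, in the IAO basis, at B3LYP-D3(BJ)/def2-SVP. Both partners are neutral overall as drawn. How much charge crosses between them? Partner A has given up 0.06 e of charge at the transition state, and partner B has taken up 0.06 e of charge at the transition state.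

Now we look at the geometry of the saddle point itself. The optimised structure has a C6-C5 distance of 2.05 Å at the transition state. The forecast of 2.18 Å for C6-C5 was 0.13 Å too long, which counts as a hit. Moving across the ring to the oxygen end, we find an O4-C8 distance of 2.33 Å. The forecast of 2.40 Å for O4-C8 was 0.07 Å too long, which counts as a hit. For comparison, the product end of the path has a C6-C5 distance of 1.54 Å at the product end of the path and an O4-C8 distance of 1.46 Å.

Back at the transition state, the two new bonds carry C6-C5 with a bond order of 0.47 at the transition state and O4-C8 with a bond order of 0.21. Among the bonds already present in the reactants we find C6-N1 with a bond order of 1.33, C5-C8 with a bond order of 1.45 and N1-O4 with a bond order of 1.26. How far has each new bond come? C6-C5 has made 46% of its change in bond order, and O4-C8 has made 22% of its change in bond order. On average the two forming bonds stand at 34% of their change in bond order, alongside a synchronicity of 0.65 at the transition state. The blind forecast that the transition state would be early holds: the saddle point is early.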